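`C[Si](C)(C)C[NH2+:5][BH3-:7].O=[C:8]=[O:1]`

Let us begin with what sits on the reacting atoms. N5 carries a formal positive charge, the trimethylsilylmethyl group, H5 and a second hydrogen. B7 is bound to N5; it carries a formal negative charge, H7 and two further hydrogens. Beside them stands carbon dioxide, with C8 between O1 and a second oxygen. We write the step out: `C[Si](C)(C)C[NH2+:5][BH3-:7].O=[C:8]=[O:1]>>C[Si](C)(C)C[NH:5][BH2:7].O=[CH:8][OH:1]`.

The step drawn here, read from left to right, is a transfer of two hydrogens from an amine borane to carbon dioxide.

Reading the drawing, H7-C8 forms, H5-O1 forms, B7-H7 breaks and H5-N5 breaks, while C8-O1 drops to a single bond.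

How hard should this be? The forecaster reasoned that the linear carbon dioxide would have to bend while two polar bonds stretched. From that one would expect a sluggish step in the gas phase. And where should it lead? The forecaster thought that converting the amine borane would release energy. It also reasoned that converting carbon dioxide would cost energy. The forecaster concluded that the two terms would nearly cancel and leave the step downhill.

Now we need a convention: unless something else is named, an energy here is an electronic energy at ωB97M-V/def2-TZVP on geometries from B3LYP-D3(BJ)/def2-SVP in the gas phase, and a barrier is counted from the separated molecules. The calculation gives a barrier in electronic energy above the separated molecules at ωB97M-V/def2-TZVP//B3LYP-D3(BJ)/def2-SVP in the gas phase that comes to 23.2 kcal/mol. On the height of that climb, the blind forecast of 27.0 kcal/mol for the barrier in electronic energy above the separated molecules at ωB97M-V/def2-TZVP//B3LYP-D3(BJ)/def2-SVP in the gas phase came out 3.8 kcal/mol too high.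

Let us walk through the kinds of energy at this one saddle point. Adding zero-point energy, we write down a barrier in electronic energy with zero-point energy above the separated molecules at ωB97M-V/def2-TZVP//B3LYP-D3(BJ)/def2-SVP in the gas phase that comes to 21.2 kcal/mol.

The enthalpy of activation is the heat content of the saddle point minus that of the starting molecules, with vibrational and thermal terms included.

Here we have a barrier in enthalpy above the separated molecules at ωB97M-V/def2-TZVP//B3LYP-D3(BJ)/def2-SVP in the gas phase that comes to 20.7 kcal/mol. Free energy brings a barrier in free energy (harmonic, 1 atm) above the separated molecules at ωB97M-V/def2-TZVP//B3LYP-D3(BJ)/def2-SVP in the gas phase that comes to 30.7 kcal/mol. Treating the low modes differently, we reach a barrier in free energy (low modes after Grimme, 1 atm) above the separated molecules at ωB97M-V/def2-TZVP//B3LYP-D3(BJ)/def2-SVP in the gas phase that comes to 31.7 kcal/mol. Changing the standard state brings a barrier in free energy (harmonic, 1 M) above the separated molecules at ωB97M-V/def2-TZVP//B3LYP-D3(BJ)/def2-SVP in the gas phase that comes to 28.8 kcal/mol. That standard state with the Grimme treatment brings a barrier in free energy (low modes after Grimme, 1 M) above the separated molecules at ωB97M-V/def2-TZVP//B3LYP-D3(BJ)/def2-SVP in the gas phase that comes to 29.8 kcal/mol.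

Now we change the functional and the basis. Keeping the structures of the saddle point and of the minima on both sides as B3LYP-D3(BJ)/def2-SVP gave them, the barrier in electronic energy above the separated molecules in the gas phase is 15.6 kcal/mol at B3LYP-D3(BJ)/def2-SVP, 21.9 kcal/mol at M06-2X/def2-TZVP, 23.5 kcal/mol at ωB97X-D/def2-TZVP and 23.2 kcal/mol at ωB97M-V/def2-TZVP. We note the differences beside that line. Set against B3LYP-D3(BJ)/def2-SVP, M06-2X/def2-TZVP//B3LYP-D3(BJ)/def2-SVP raises the barrier, counted from the separated molecules, by 6.3 kcal/mol, both in electronic energy in the gas phase. In the same way, set against B3LYP-D3(BJ)/def2-SVP, ωB97X-D/def2-TZVP//B3LYP-D3(BJ)/def2-SVP raises the barrier, counted from the separated molecules, by 7.9 kcal/mol, both in electronic energy in the gas phase.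

Last we add the solvent models. Going from the gas phase to a conductor-like polarizable continuum model of toluene at B3LYP-D3(BJ)/def2-SVP, in electronic energy, raises the barrier, counted from the separated molecules, by 1.7 kcal/mol. Toluene has a second model: going from the gas phase to the SMD (solvation model based on density) continuum model of toluene at B3LYP-D3(BJ)/def2-SVP, in electronic energy, raises the barrier, counted from the separated molecules, by 1.4 kcal/mol. Acetonitrile comes next: going from the gas phase to a conductor-like polarizable continuum model of acetonitrile at B3LYP-D3(BJ)/def2-SVP, in electronic energy, raises the barrier, counted from the separated molecules, by 3.0 kcal/mol. Its second model completes the set: going from the gas phase to the SMD (solvation model based on density) continuum model of acetonitrile at B3LYP-D3(BJ)/def2-SVP, in electronic energy, raises the barrier, counted from the separated molecules, by 3.9 kcal/mol.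

Where does the step lead? The path ends with a 4.5 kcal/mol reaction energy in electronic energy between the minima at the two ends of the path at ωB97M-V/def2-TZVP//B3LYP-D3(BJ)/def2-SVP in the gas phase. The separated products give a 1.1 kcal/mol reaction energy in electronic energy between the separate, relaxed molecules of the two sides at ωB97M-V/def2-TZVP//B3LYP-D3(BJ)/def2-SVP in the gas phase. The blind forecast of -4.0 kcal/mol for the reaction energy in electronic energy between the separate, relaxed molecules of the two sides at ωB97M-V/def2-TZVP//B3LYP-D3(BJ)/def2-SVP in the gas phase came out 5.1 kcal/mol too low.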